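A: The first reaction runs `[NH2+]=[C-:5][N:13]=[O:2].C[C:8](C)=[CH2:4]>>C[C:8]1(C)[C:5](N)=[N:13][O:2][CH2:4]1`, and the second reaction runs `[H]/N=[C:6](\N)[C:10](N)(N)[C-:12]=[NH2+:1]>>[H]/N=[C:6](\N)[C:12]([NH2:1])=[C:10](N)N`.

B: Between the ring closure of the nitroso compound with the alkene and the carbon shift inside the amino-laden molecule, which has the higher barrier in electronic energy, and how far apart do the two stand in free energy?

A: Begin with the nitroso compound, `[NH2+]=[C-:5][N:13]=[O:2]`. It is a chain of four heavy atoms: a nitrogen with two hydrogens, then C5, N13 and O2. That nitrogen carries the formal positive charge and a double bond to C5, and C5 carries the formal negative charge. N13 and O2 are the nitroso group, joined by a double bond.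

B: Now the other partner. Tell me what C8 bears.

A: In the alkene `C[C:8](C)=[CH2:4]`, C8 bears two methyl groups and a double bond to C4, the methylene end. Two bonds form between the molecules: C8-C5 joins the substituted alkene carbon to the charged carbon, and C4-O2 joins the methylene end to the nitroso oxygen.

B: Then the double bonds C8-C4 and O2-N13 cannot stay as drawn.

A: C8-C4 drops to a single bond. O2-N13 drops to a single bond. The reacting atoms form a ring of five atoms at the saddle point.

B: Walk me round the ring from C8.

A: The product `C[C:8]1(C)[C:5](N)=[N:13][O:2][CH2:4]1` is a five-membered ring: C8, C5, N13, O2, C4, and back to C8. C8 keeps its two methyl groups and now has four bonds to carbon. O2 is bonded to N13 and C4. C5 carries a neutral amino group, the nitrogen that bore the positive charge, and the ring as drawn holds one double bond, between carbon and nitrogen. New at the end are the ring, a carbon-oxygen single bond and a structure free of formal charges.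

B: On to the second reaction. Start at C10.

A: Its reactant, `[H]/N=[C:6](\N)[C:10](N)(N)[C-:12]=[NH2+:1]`, is one molecule. C10 is a saturated carbon with two amino groups and two carbon neighbours, C6 and C12. C6 bears an amino group and a double bond to an imine nitrogen. C12 carries the formal negative charge and a double bond to N1, and N1, with two hydrogens, carries the formal positive charge.

B: The bond C10-C6 is the one to watch.

A: C10-C6 breaks and C12-C6 forms, which carries C6, with its imine and amino groups, from C10 across to the neighbouring C12. C12-N1 drops to a single bond. C12-C10 rises to a double bond. Three of the four labelled atoms, C6, C10 and C12, form a ring at the saddle point, and C12-N1 lies outside it.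

B: Now the product, at C12.

A: In `[H]/N=[C:6](\N)[C:12]([NH2:1])=[C:10](N)N`, C12 bears C6, the amino group of N1 and a double bond to C10, and C10 keeps its two amino groups. The molecule is acyclic at both ends of the arrow, and its formal charges are gone. New at the end is a carbon-carbon double bond with three amino groups on its two carbons.

B: Put the two drawings next to each other, starting with the charged carbon and its nitrogen.

A: Each reaction starts from a carbon with a formal negative charge, double-bonded to a nitrogen with a formal positive charge, and each ends with that nitrogen as a neutral amino group on the same carbon. In each, that carbon acquires a new carbon-carbon bond. The drawings part in many ways: a nitroso group and an alkene in one, imine and amino groups in the other; a ring in one product, an acyclic chain in the other. On the left of each arrow and among the changing bonds, two molecules go into the first reaction, one into the second reaction; in neither is a hydrogen among the atoms whose bonds form or break.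

The first reaction's barriers are counted from the separated molecules, the second's from the minimum at the reactant end of the path; all stand at ωB97M-V/def2-TZVP on geometries from B3LYP-D3(BJ)/def2-SVP in the gas phase. Temperature 298.15 K; zero-point and thermal terms from a frequency calculation at B3LYP-D3(BJ)/def2-SVP.

From electronic energy to free energy, the first reaction's barrier in kcal/mol reads 10.5 (electronic energy), 11.8 (zero-point energy added), 10.9 (enthalpy), 23.6 (free energy, harmonic, 1 atm), 22.0 (free energy, low modes after Grimme, 1 M).

The second reaction's barrier in kcal/mol: electronic energy 23.2; with zero-point energy 21.5; enthalpy 21.5; free energy (harmonic, 1 atm) 21.6; free energy (low modes after Grimme, 1 M) 21.5.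

From 1 atm to 1 M: the first reaction's free-energy barrier, in which two molecules become one saddle point, falls by 1.9 kcal/mol at 298.15 K (RT ln 24.46); the second reaction's, in which one species goes in, stays as it is. The low modes' treatment after Grimme moves the first reaction's barrier by about +0.2 and the second's by about -0.2 kcal/mol in the last step, apart from the standard state.

B: Two molecules join into a ring in the first reaction; one molecule rearranges in the second reaction.

A: Between those two changes, zero-point energy shifts the second reaction's barrier by -1.7 and the first reaction's by +1.3 kcal/mol; 3.0 kcal/mol lies between the two steps, and the lower one is the second reaction's.

B: Back to the pair I began with, the alkene with the nitroso group and the shift inside the amino-laden molecule.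

A: For the ring closure and the carbon shift, the second reaction's barrier is the higher by 12.7 kcal/mol in electronic energy; in free energy (low modes after Grimme, 1 M) no more than 1.0 kcal/mol lies between the two.

B: Keep the ring closure and the carbon shift next to each other.

A: Step by step, the first reaction's barrier less the second's changes by +3.0 with zero-point energy, by -0.9 on the way to enthalpy, by +12.6 on the way to free energy and by -1.5 kcal/mol in the last step: together +13.2 kcal/mol, from -12.7 kcal/mol in electronic energy to +0.5 kcal/mol in free energy (low modes after Grimme, 1 M). Of the four steps the step to free energy moves the gap most; the step to free energy and the last step pull against each other.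

B: Stay with the alkene and the nitroso compound on one side, the single amino-laden molecule on the other.

A: With those drawings in view, going from enthalpy to free energy (harmonic, 1 atm) moves the first reaction's barrier by +12.7 and the second reaction's by +0.1 kcal/mol: the first reaction's step is the higher by 12.6 kcal/mol.

B: C8-C5 and C4-O2 are the two forming bonds, and they tie two molecules into one structure at the saddle point.

A: Of the first reaction's step of +12.7 kcal/mol from enthalpy to free energy (harmonic, 1 atm), translation gives +10.7, rotation +4.9, the vibrations -2.9 kcal/mol.

B: C6 passes from C10 to C12 inside one molecule, still one structure at its saddle point.

A: Of the second reaction's step of +0.1 kcal/mol from enthalpy to free energy (harmonic, 1 atm), translation gives 0.0, rotation 0.0, the vibrations +0.1 kcal/mol. Side by side, translation and rotation, the motion of whole molecules, move the first reaction's barrier by +15.6 and the second reaction's by 0.0 kcal/mol: in the first reaction the vibrations give back a part of what the lost motion costs. Here, with the nitroso compound and the alkene on one side and the single molecule on the other, the step from enthalpy to free energy is the higher for the reaction from two molecules, as in 100 of 100 pairs of this kind. Where two molecules must meet, the saddle point has less freedom of motion than the separate molecules; the entropy lost, times the temperature, adds to the free-energy barrier.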